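The forecaster's first thought on seeing `CC(=O)N[CH:1]1[O:9][NH:6]1` was that a three-membered ring would open at one bond only. The ring holds C1, O9 and N6. Comparing it with the drawn product `CC(=O)/[NH+]=[CH:1]/[NH:6][O-:9]`, C1-O9 breaks, while the two other ring bonds stay as drawn. O9 ends as a formally negative oxygen on N6, and the acetamido nitrogen attached to C1 carries the formal positive charge and a double bond to C1.

The forecaster reasoned that O9 would leave with the electron pair of the breaking bond and that C1 would be left short of electrons. It thought the lone pair of the acetamido nitrogen would come to the rescue of C1. The forecaster argued that the acetyl group would compete for that same lone pair, so the help should be weaker than from a plain amine and should arrive at a far point of the stretch. With no surroundings to steady the separated charges, the forecaster expected a saddle point that looks like the opened product. It pictured the carbon-oxygen distance there as already beyond a stretched single bond. For the height of the barrier, the forecaster thought that opening a small ring would help, and that the weak push and the charge separation would count against it.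

Now to what the optimised structures show, starting with the geometry. The ring begins with a C1-O9 distance of 1.39 Å at the reactant end of the path. At the top of the path stands a C1-O9 distance of 2.01 Å at the transition state. On that length: the forecast of 2.05 Å for C1-O9 was 0.04 Å too long, which counts as a hit.

The next question is what remains of the bond at that point. A word on definitions: charges are IAO charges and bond orders are Wiberg bond orders in the IAO basis, at B3LYP-D3(BJ)/def2-SVP. The saddle point carries a bond order of 0.36 for C1-O9 at the transition state and a bond order of 1.30 for C1-N6. The oxygen goes from a charge of -0.34 e on O9 at the reactant end of the path to a charge of -0.57 e on O9 at the transition state. The carbon goes from a charge of 0.27 e on C1 at the reactant end of the path to a charge of 0.25 e on C1 at the transition state. Counted along the bond order, C1-O9 has covered 94% of the way to its product bond order. As for the course of the path, the path has a single stage. The blind forecast that the transition state would be late holds: the transition state is late.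

That leaves the energies, and here a convention is needed: the level is ωB97M-V/def2-TZVP//B3LYP-D3(BJ)/def2-SVP in the gas phase and the energies are given in electronic energy, unless something else is named; a barrier is counted from the minimum at the reactant end of the path. Between the closed ring and the open form the calculation finds a reaction energy of -7.7 kcal/mol in electronic energy between the minima at the two ends of the path at ωB97M-V/def2-TZVP//B3LYP-D3(BJ)/def2-SVP in the gas phase. How high is the climb out of the ring? One functional returns a 37.7 kcal/mol barrier in electronic energy above the minimum at the reactant end of the path at B3LYP-D3(BJ)/def2-SVP in the gas phase. A second one returns a 42.8 kcal/mol barrier in electronic energy above the minimum at the reactant end of the path at M06-2X/def2-TZVP//B3LYP-D3(BJ)/def2-SVP in the gas phase. The third result is a 39.9 kcal/mol barrier in electronic energy above the minimum at the reactant end of the path at ωB97M-V/def2-TZVP//B3LYP-D3(BJ)/def2-SVP in the gas phase. Against that figure, the blind forecast of 31.0 kcal/mol for the barrier in electronic energy above the minimum at the reactant end of the path at ωB97M-V/def2-TZVP//B3LYP-D3(BJ)/def2-SVP in the gas phase was 8.9 kcal/mol too low.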